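`C=[C:4](/[C:7](N)=[CH:8]\C)[CH:9](N)[NH2:5]`

The bonds that have to be made and broken, C8-H5, N5-H5 and C9-C4, are read off the reaction as drawn: `C=[C:4](/[C:7](N)=[CH:8]\C)[CH:9](N)[NH2:5]>>[H]/[N:5]=[CH:9]\N.C=[C:4]=[C:7](N)[CH2:8]C`. A class here gathers steps in which the same bonds change; in this step a carbon-hydrogen bond forms, a carbon-carbon bond breaks, a hydrogen-nitrogen bond breaks, a carbon-carbon single bond becomes a double bond, a carbon-nitrogen single bond becomes a double bond and a carbon-carbon double bond becomes a single bond; its fellow members are steps that start from one molecule, from two public data sets, recomputed here. The class takes in which changing bonds share an atom and leaves out all else in a structure; in size the members go up to 10 non-hydrogen atoms.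

The reactant is one open-chain molecule, `C=[C:4](/[C:7](N)=[CH:8]\C)[CH:9](N)[NH2:5]`. Its carbon skeleton holds a conjugated diene: a terminal methylene is double-bonded to C4, C4 is singly bonded to C7, and C7 is double-bonded to C8. C7 carries an amino group, and C8 carries a methyl group and one hydrogen. C4 also bears C9, a saturated carbon with one hydrogen, an unlabelled amino group and the amino nitrogen N5. N5 holds H5 and one further hydrogen. H5 passes from nitrogen to carbon: the N5-H5 bond breaks and the C8-H5 bond forms. C9-C4 breaks, and the chain parts into two molecules. At the saddle point the reacting atoms H5, N5, C9, C4, C7 and C8 form a ring of six atoms. One product is `[H]/[N:5]=[CH:9]\N`. In it C9-N5 rises to a double bond, and N5 bears one hydrogen. The other product is `C=[C:4]=[C:7](N)[CH2:8]C`. In it C7-C4 rises to a double bond, which places C4 between two double bonds, while C7-C8 drops to a single bond and C8 is a methylene carbon bearing the former H5.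

Electronic energies in the gas phase, barriers from the minimum at the reactant end of the path; both levels on geometries from B3LYP-D3(BJ)/def2-SVP. The barrier of this step: 57.1 kcal/mol at M06-2X/def2-TZVP; 56.9 kcal/mol at ωB97M-V/def2-TZVP; the move, -0.2 kcal/mol. Eight of ten of the 62 steps of its class computed alike show a move between -0.2 kcal/mol and +2.1 kcal/mol, with a median of +1.4 kcal/mol: this step lies at the lower edge of that span. A median move of +1.4 kcal/mol is less than the scatter around it: the allowance counts for more than the median; take the barrier at M06-2X/def2-TZVP of a next step computed alike and add the median of its class; the barrier at ωB97M-V/def2-TZVP should lie within 1.6 kcal/mol of that: the sum lay that near in eight of ten or more of the steps counted. This step itself: 57.1 kcal/mol at M06-2X/def2-TZVP against 56.9 kcal/mol at ωB97M-V/def2-TZVP, 0.2 kcal/mol apart; with the median added 58.5 kcal/mol, 1.6 kcal/mol apart: within the allowance; on this step the median added makes the miss larger, not smaller. This step is one of the 62 steps counted.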